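Student: In this reaction, which has come furthest at the transition state: the new bond from the amine nitrogen to the cyano carbon, or the bond from that nitrogen to its ethyl group?

Tutor: Here is the reaction as drawn: `[H]/N=C(/C[N:8](N)[CH2:6][CH3:7])[C:9]#[N:4]>>[H]/N=C1/C[N:8](N)/[C:9]1=[N:4]\[H].[CH2:7]=[CH2:6]`. The chain holds an imine carbon that bears a cyano group and a methylene group, and the methylene group leads to a nitrogen with an amino group and an ethyl group. N8-C9 and N4-H7 form, C7-H7 and C6-N8 break; a four-membered ring and ethene result. In the calculation, where the path ends, the product molecules lie side by side in one complex.

Reactant end of the path, transition state, product end: in that order, the Wiberg orders (IAO basis, at B3LYP-D3(BJ)/def2-SVP) of the bonds that change: N8-C9 0.01, 0.80, 1.11; N4-H7 0.00, 0.57, 0.91; C7-H7 0.96, 0.32, 0.00; C6-N8 1.00, 0.70, 0.00; C9-N4 2.85, 2.01, 1.79; C6-C7 1.03, 1.23, 2.02.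

On your two bonds at the amine nitrogen, of the bonds that form or break, N8-C9, which forms, has come furthest at the transition state, 72% of its change in bond order, and C6-N8, which breaks, least, 29%. The synchronicity at the transition state is 0.84: it is counted only over the bonds that form or break (N8-C9, N4-H7, C7-H7 and C6-N8), not over those that only change their order, and 1 would mean that all of them have gone through the same share of their change in bond order.

The IAO charges on the named atoms, at B3LYP-D3(BJ)/def2-SVP, in e, again at the reactant end of the path, the transition state and the product end: C9 0.09, 0.13, 0.20; N4 -0.20, -0.40, -0.50; H7 0.14, 0.22, 0.23; C7 -0.38, -0.56, -0.28; C6 -0.13, -0.13, -0.27; N8 -0.16, 0.04, -0.11.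

N4 is the nitrogen of the cyano group, the atom to which the hydrogen H7 becomes bonded, and C7 is the methyl carbon of the ethyl group, from which that hydrogen comes. The calculation finds that on the way to the transition state N4 and C7 have become more negative by 0.20 e and 0.18 e: the two largest such shifts among the named atoms. N8 is the ring nitrogen that bears the amino group, bonded to the methylene carbon C6 of the ethyl group in the reactant. For C7 and N8, of the three places it is at the transition state that C7 is most negative: by 0.18 e against the reactant end of the path, by 0.28 e against the product end; of the three places it is at the transition state that N8 is most positive: by 0.20 e against the reactant end of the path, by 0.15 e against the product end.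

Reactant end of the path, transition state, product end: in that order, the sum of the Wiberg orders of the changing bonds that end at one atom: C7 (C7-H7 and C6-C7): 1.99, 1.55, 2.02, the transition state's the lowest of the three; N8 (N8-C9 and C6-N8): 1.01, 1.50, 1.11, the transition state's the highest of the three; N4 (N4-H7 and C9-N4): 2.85, 2.58, 2.70, the transition state's the lowest of the three.

Where a labelled atom with two or more changing bonds is more negative at the transition state than at either end of the path, the sum of these bonds' orders is lowest at the transition state, by 0.10 or more against both ends, in 95 of every 100 such atoms in the steps computed for this set as this one was, neither lowest nor highest by that much in 5, and highest in 0; C7 belongs to the 95 with the lowest sum at the transition state.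

For this passage through a ring of six reacting atoms, from H7 round to N4, the computed result is a barrier in electronic energy above the minimum at the reactant end of the path at ωB97M-V/def2-TZVP//B3LYP-D3(BJ)/def2-SVP in the gas phase that comes to 80.3 kcal/mol.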